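Note to self: read the groups at the reacting atoms straight off the drawing, `C=[C-:8]/[N+:5]([C:2](=C)O)=[CH:6]\C>>C=[C:8]([C:2](=C)O)/[N:5]=[CH:6]\C`. In this step, as in every member of its class, a carbon-carbon bond forms and a carbon-nitrogen bond breaks; the members are steps that start from one molecule, all from a public data set and recomputed here. The sorting looks at the changing bonds and at which of them share an atom, at nothing beyond in the molecule; the members hold up to 10 non-hydrogen atoms.

N5 carries the formal plus charge and has three neighbours: C2, C6 and C8. C8 sits right beside it and carries the formal minus charge. Besides N5, the one partner of C8 is a methylene end, joined by a double bond, and no hydrogen stands on C8. C2 bears a hydroxyl group and its own methylene end on a double bond, and its third bond goes to N5. C6 is joined to N5 by a double bond and bears one hydrogen and a methyl group. The reactant is an open chain, neutral overall, with its two formal charges on adjacent atoms.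

In this step C2-N5 breaks and C2-C8 forms, between two atoms that are both neighbours of N5. C2 takes its hydroxyl group and methylene end with it. What is new in `C=[C:2](O)[C:8](=C)/[N:5]=[CH:6]\C` is the C2-C8 bond: C8 now bears C2, N5 and its methylene end, N5 has two neighbours, C6 and C8, and neither atom carries a formal charge.

Counted from the minimum at the reactant end of the path: electronic energies, gas phase, geometries from B3LYP-D3(BJ)/def2-SVP throughout. +1.8 kcal/mol: by so much this step's barrier moves from M06-2X/def2-TZVP, 31.2 kcal/mol, to ωB97M-V/def2-TZVP, 33.0 kcal/mol. In its class, 155 steps computed alike, the same change comes to -0.4 kcal/mol in the median and to between -1.3 kcal/mol and +1.2 kcal/mol in eight of ten: this step lies over the upper end of that span. In the median the class hardly moves, by -0.4 kcal/mol: what matters is the allowance; for a next step of this class computed alike, add the class's median to its barrier at M06-2X/def2-TZVP and allow 1.6 kcal/mol either way for the barrier at ωB97M-V/def2-TZVP: of the steps counted, eight of ten or more bear that out. Taken as it is, this step's barrier at M06-2X/def2-TZVP misses the one at ωB97M-V/def2-TZVP by 1.8 kcal/mol; with the median added it reads 30.8 kcal/mol and misses by 2.2 kcal/mol: outside the allowance; on this step the median added makes the miss larger, not smaller. The 155 steps counted include this step.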